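`C[N:5]1[CH:6]=[C:4](C=O)[C:9](=[O:10])[C:8]1=[O:7]`

Look at the ring as drawn, and start with its neighbours. You have five ring atoms: N5, C6, C4, C9 and C8. A methyl group sits on N5, and a formyl group sits on C4. C6 carries one hydrogen and is joined to C4 by the ring double bond. C8 and C9 are adjacent carbonyl carbons, with O7 on C8 and O10 on C9, and C8 is the carbon bonded to N5. Here is the whole step: `C[N:5]1[CH:6]=[C:4](C=O)[C:9](=[O:10])[C:8]1=[O:7]>>C/[N:5]=[CH:6]/[C:4](C=O)=[C:9]=[O:10].[C-:8]#[O+:7]`. The step drawn here, read from left to right, is a loss of carbon monoxide from a pyrrole-2,3-dione to an imidoylketene.

Which bonds must go? N5-C8 breaks and C8-C9 breaks, so C8 leaves the ring with O7 as carbon monoxide. In the open chain, N5-C6 rises to a double bond, C9-C4 rises to a double bond, and C4-C6 drops to a single bond.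

What would you guess from the structures alone? The forecaster reasoned that two sigma bonds would be lost while a carbon-nitrogen pi bond, a carbon-carbon pi bond and the extra bonding of free carbon monoxide would be gained, but it mistakenly left out the loss of the C4-C6 pi bond. It reasoned that the new ketene and the lost amide character would cost something. The forecaster concluded that the step would cost energy overall. It also reasoned that a concerted loss of carbon monoxide from a five-membered ring would need forcing conditions.

So how high is the climb? Unless the sentence names something else, read every energy as electronic energy at ωB97M-V/def2-TZVP on geometries from B3LYP-D3(BJ)/def2-SVP in the gas phase and every barrier as measured from the reactant at its lowest located minimum. The calculation arrives at a barrier that comes to 37.0 kcal/mol in electronic energy above the reactant at its lowest located minimum at ωB97M-V/def2-TZVP//B3LYP-D3(BJ)/def2-SVP in the gas phase. The blind forecast of 42.0 kcal/mol for the barrier in electronic energy above the reactant at its lowest located minimum at ωB97M-V/def2-TZVP//B3LYP-D3(BJ)/def2-SVP in the gas phase was 5.0 kcal/mol too high.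

Does that figure depend on the method? Level after level on the same structures (the saddle point and the minima on both sides, from B3LYP-D3(BJ)/def2-SVP), the barrier in electronic energy above the reactant at its lowest located minimum in the gas phase reads 38.7 kcal/mol at B3LYP-D3(BJ)/def2-SVP, 38.5 kcal/mol at M06-2X/6-31G(d), 40.6 kcal/mol at ωB97X-D/6-311+G(d,p), 45.4 kcal/mol at ωB97X-D/def2-SVP and 37.0 kcal/mol at ωB97M-V/def2-TZVP. Now take these one at a time against the geometry's own level. From B3LYP-D3(BJ)/def2-SVP to M06-2X/6-31G(d)//B3LYP-D3(BJ)/def2-SVP the barrier, counted from the reactant at its lowest located minimum, moves by 0.2 kcal/mol: the two values count as about the same; both barriers are in electronic energy in the gas phase. What about the next one along? From B3LYP-D3(BJ)/def2-SVP to ωB97X-D/6-311+G(d,p)//B3LYP-D3(BJ)/def2-SVP the barrier, counted from the reactant at its lowest located minimum, rises by 1.9 kcal/mol; both barriers are in electronic energy in the gas phase. And the same functional with the other basis set? From B3LYP-D3(BJ)/def2-SVP to ωB97X-D/def2-SVP//B3LYP-D3(BJ)/def2-SVP the barrier, counted from the reactant at its lowest located minimum, rises by 6.7 kcal/mol; both barriers are in electronic energy in the gas phase.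

What happens when you surround the molecule with a continuum? Going from the gas phase to a conductor-like polarizable continuum model of toluene at B3LYP-D3(BJ)/def2-SVP, in electronic energy, raises the barrier, counted from the reactant at its lowest located minimum, by 3.3 kcal/mol. And a second treatment of those surroundings? Going from the gas phase to the SMD (solvation model based on density) continuum model of toluene at B3LYP-D3(BJ)/def2-SVP, in electronic energy, raises the barrier, counted from the reactant at its lowest located minimum, by 5.0 kcal/mol. Now turn to the other solvent. Going from the gas phase to a conductor-like polarizable continuum model of acetonitrile at B3LYP-D3(BJ)/def2-SVP, in electronic energy, raises the barrier, counted from the reactant at its lowest located minimum, by 6.1 kcal/mol. Its second model completes the set. Going from the gas phase to the SMD (solvation model based on density) continuum model of acetonitrile at B3LYP-D3(BJ)/def2-SVP, in electronic energy, raises the barrier, counted from the reactant at its lowest located minimum, by 8.1 kcal/mol.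

Where does the step lead? The path shows a 32.6 kcal/mol reaction energy in electronic energy between the minima at the two ends of the path at B3LYP-D3(BJ)/def2-SVP in the gas phase. It also shows a 24.0 kcal/mol reaction energy in electronic energy between the minima at the two ends of the path at ωB97M-V/def2-TZVP//B3LYP-D3(BJ)/def2-SVP in the gas phase. Another count gives a 26.1 kcal/mol reaction energy in electronic energy between the separate, relaxed molecules of the two sides at ωB97M-V/def2-TZVP//B3LYP-D3(BJ)/def2-SVP in the gas phase. On the energy balance, the blind forecast of 5.0 kcal/mol for the reaction energy in electronic energy between the separate, relaxed molecules of the two sides at ωB97M-V/def2-TZVP//B3LYP-D3(BJ)/def2-SVP in the gas phase was 21.1 kcal/mol too low.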